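`C[C:8](N[N:6](C)[C:9]#N)=[O:7]`

At the saddle point the reacting atoms N6, C8, O7 and C9 form a ring of four atoms, and every bond that changes in this step lies on that ring. The reactant `C[C:8](N[N:6](C)[C:9]#N)=[O:7]` is an open chain. The carbonyl carbon C8 carries a methyl group, the oxygen O7 and a nitrogen that bears hydrogen; that nitrogen is joined to N6, and N6 in turn holds a methyl group and the cyano carbon C9. In the product `C[C:8]1([O:7][C:9]#N)N[N:6]1C` the cyano group stands on oxygen, and C8, the nitrogen with hydrogen and N6 make up a three-membered ring.

Reading one structure against the other gives the list of events. N6-C8 forms and closes the small ring. C9-O7 forms, which places the cyano group on the oxygen. N6-C9 breaks, releasing the cyano carbon from nitrogen. C8-O7 drops to a single bond. Two bonds form and one breaks, all in the same step, and the cyano group migrates from N6 to O7 across the ring of reacting atoms.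

The saddle point and the two minima that it connects were optimised at B3LYP-D3(BJ)/def2-SVP; each of the other levels is a single point on those structures. Two questions are open. How high is the barrier for such a migration? And how far does the number depend on the level at which the energy is evaluated?

An energy needs its convention beforehand: barriers are counted from the minimum at the reactant end of the path; unless something else is named they are given in electronic energy, in the gas phase, at B3LYP-D3(BJ)/def2-SVP. The geometry's own level yields a barrier of 80.5 kcal/mol in electronic energy above the minimum at the reactant end of the path at B3LYP-D3(BJ)/def2-SVP in the gas phase. With the dispersion term left out, the calculation finds a barrier of 80.9 kcal/mol in electronic energy above the minimum at the reactant end of the path at B3LYP/def2-SVP//B3LYP-D3(BJ)/def2-SVP in the gas phase. The next level in the series returns a barrier of 74.2 kcal/mol in electronic energy above the minimum at the reactant end of the path at M06-2X/def2-TZVP//B3LYP-D3(BJ)/def2-SVP in the gas phase. The final level of the series comes to a barrier of 74.2 kcal/mol in electronic energy above the minimum at the reactant end of the path at ωB97M-V/def2-TZVP//B3LYP-D3(BJ)/def2-SVP in the gas phase.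

The product end of the path is treated in the same order. The optimisation level has a reaction energy in electronic energy between the minima at the two ends of the path at B3LYP-D3(BJ)/def2-SVP in the gas phase that comes to 41.4 kcal/mol. Its counterpart lacking the dispersion term has a reaction energy in electronic energy between the minima at the two ends of the path at B3LYP/def2-SVP//B3LYP-D3(BJ)/def2-SVP in the gas phase that comes to 41.2 kcal/mol. Then comes a reaction energy in electronic energy between the minima at the two ends of the path at M06-2X/def2-TZVP//B3LYP-D3(BJ)/def2-SVP in the gas phase that comes to 32.7 kcal/mol. The series closes with a reaction energy in electronic energy between the minima at the two ends of the path at ωB97M-V/def2-TZVP//B3LYP-D3(BJ)/def2-SVP in the gas phase that comes to 35.0 kcal/mol.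

What remains is the distance of each barrier from that of the optimisation level. As for dispersion, at B3LYP-D3(BJ)/def2-SVP, in electronic energy, the D3(BJ) dispersion term moves the barrier, counted from the minimum at the reactant end of the path, by 0.4 kcal/mol, which counts as about the same. Going from B3LYP-D3(BJ)/def2-SVP to M06-2X/def2-TZVP//B3LYP-D3(BJ)/def2-SVP, in electronic energy in the gas phase, lowers the barrier, counted from the minimum at the reactant end of the path, by 6.3 kcal/mol. Going from B3LYP-D3(BJ)/def2-SVP to ωB97M-V/def2-TZVP//B3LYP-D3(BJ)/def2-SVP, in electronic energy in the gas phase, lowers the barrier, counted from the minimum at the reactant end of the path, by 6.3 kcal/mol.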